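`COC(=O)[C:9]1=[CH:1][C@H:3]2[C@H](C)[C@@H](C(F)(F)F)[C@@H:4]1[O:6][C:7]2=O`

Look at C3-C7 and C4-O6 in `COC(=O)[C:9]1=[CH:1][C@H:3]2[C@H](C)[C@@H](C(F)(F)F)[C@@H:4]1[O:6][C:7]2=O>>COC(=O)[C:9]1=[CH:4][C@H](C(F)(F)F)[C@@H](C)[CH:3]=[CH:1]1.O=[C:7]=[O:6]`: those are the two bonds that have to break. No two atoms that stand apart on the left are joined on the right. What do you have on the left? You have `COC(=O)C1=C[C@@H]2C(=O)O[C@H]1[C@H](C(F)(F)F)[C@H]2C`, a bicyclic lactone. And on the right? You have the ring `COC(=O)C1=C[C@H](C(F)(F)F)[C@@H](C)C=C1` and carbon dioxide, `O=C=O`.

As drawn, from left to right, this step is a retro-Diels-Alder loss of carbon dioxide from the bicyclic adduct of a 2-pyrone and an alkene.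

Now walk round the skeleton with me. Start at C9 and go to C1, across the one double bond of the carbon ring. Then come C3, a carbon with a methyl group, a carbon with a trifluoromethyl group, and C4, which closes the six-membered ring back to C9. Where is the lactone? It spans that ring as a bridge of two atoms: C3 is bonded to the carbonyl carbon C7, C7 to the ring oxygen O6, and O6 to C4.

What sits at the atoms that react? C3 carries one hydrogen, and its neighbours are C1 and the carbon with the methyl group. C4 also carries one hydrogen, and its neighbours are C9 and the carbon with the trifluoromethyl group. C1 carries one hydrogen as well. C9 has no hydrogen and carries the methyl ester group. You can see that the two bridgehead carbons, C3 and C4, have different neighbours on both sides.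

What happens to the bridge? C3-C7 breaks, C4-O6 breaks, and C7 leaves with O6 and its carbonyl oxygen as carbon dioxide. In that molecule O6-C7 rises to a double bond. And what becomes of the carbon ring? Its six atoms stay bonded in the same sequence, while the double bond moves: C3-C1 rises to a double bond, C9-C4 rises to a double bond, and C1-C9 drops to a single bond. You now have two double bonds in the ring, joined through C1-C9, with the methyl ester group on C9 at the inner end of one of them. The carbons with the methyl and trifluoromethyl groups keep their hydrogens and their groups, and as drawn all their ring bonds stay single.

How far a bond has come means the share that it has made of its change in Wiberg bond order between the path's two ends; energies are electronic, at B3LYP-D3(BJ)/def2-SVP, in the gas phase, counted from the minimum at the reactant end of the path. The step has a barrier of 33.2 kcal/mol and a reaction energy of -6.1 kcal/mol. At the saddle point C3-C7 measures 1.82 Å (bond order 0.56) and C4-O6 measures 2.14 Å (bond order 0.29). There the two breaking bonds have come 55% of their way on the mean; in its class, 246 steps computed alike, the median is 54% and eight of ten lie between 53% and 55%: this step lies at the upper edge of that span, within a point of its end. Halved at the median of their reaction energies, -9.5 kcal/mol, these steps show a median of 54% at the saddle points of the more downhill half and of 54% in the other half: within a point of each other: in this class the two halves do not part; this step is of the less downhill half. Its class beside two others computed alike, in the order of their median reaction energies; each gives that median and the median of how far the bonds have come at the saddle points: 231 steps of the kind a diimide reduction of an alkene: -71.4 kcal/mol, 21%; this step's own class, 246 steps: -9.5 kcal/mol, 54%; 220 steps of the kind an ester pyrolysis (syn elimination of an acid from a carboxylic or carbonic ester): +8.8 kcal/mol, 53%. Of every 100 steps of this step's class 0 have the bond in C3-C7's place further along at the saddle point, 100 the one in C4-O6's place, and in 0 the two are level or no call can be made; in this step C4-O6 is the further along. Within one point of the median of this step's class: there lie eight of ten or more of its steps, and so much a next step of the class has to allow for.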